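Start with what you can read straight off the drawings. Here are the two nitrogen chains, `C/[N:1]=[N+:3](\C)[N-:8]C(=O)C(F)(F)F` and `C/[N:1]=[N+:3](\C)[N-:8]C(C)=O`. In each, N1 and the central N3 carry a methyl group, N3 bears the formal positive charge, and the terminal N8 bears the formal negative charge and an acyl group: trifluoroacetyl in the one, acetyl in the other. Both chains meet the same partner, `[CH:6]#[C:2]CF`, where C2 carries the fluoromethyl group and C6 carries a hydrogen.

Now the whole reaction, drawn for the trifluoroacetyl member: `C/[N:1]=[N+:3](\C)[N-:8]C(=O)C(F)(F)F.FC[C:2]#[CH:6]>>C[N:1]1[N:3](C)[N:8](C(=O)C(F)(F)F)[C:2](CF)=[CH:6]1`. You can see that N1-C6 and N8-C2 form, and a ring of five atoms closes.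

Where does the change sit? Directly on N8, an atom that gains a bond. Inside the acyl group, the carbonyl carbon stands between N8 and the methyl or trifluoromethyl end.

What would you predict from the structures alone? The forecaster reasoned that N8 would be the nucleophilic end of the dipole. It expected the trifluoromethyl group to draw charge through the carbonyl and off N8 with greater force. Such a dipole should be a weaker donor at that end, and it would have to distort further to bring N8 to C2. The forecaster concluded that the acetyl member would react through the lower barrier. The forecaster guessed a size for the gap as well.

So how high are the two barriers? Unless something else is named, an energy here is an electronic energy at ωB97M-V/def2-TZVP on geometries from B3LYP-D3(BJ)/def2-SVP in the gas phase, and a barrier is counted from the separated molecules. The blind forecast that the acetyl member would have the lower barrier holds: the barrier in electronic energy above the separated molecules at ωB97M-V/def2-TZVP//B3LYP-D3(BJ)/def2-SVP in the gas phase for the acetyl member, 7.7 kcal/mol, is lower than that for the trifluoroacetyl member, 10.7 kcal/mol. As a single step across the pair, the barrier in electronic energy above the separated molecules at ωB97M-V/def2-TZVP//B3LYP-D3(BJ)/def2-SVP in the gas phase of the trifluoroacetyl member lies 3.0 kcal/mol above that of the acetyl member. On the size of that gap, the blind forecast of 2.0 kcal/mol for the gap by which the acetyl member would lie below the other, both barriers taken in electronic energy above the separated molecules at ωB97M-V/def2-TZVP//B3LYP-D3(BJ)/def2-SVP in the gas phase, came out 1.0 kcal/mol too small, which counts as a hit.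

Now open up each transition state. The charges are IAO charges and the bond orders are of Wiberg's kind, in the IAO basis, at B3LYP-D3(BJ)/def2-SVP. Begin at the atom that carries the group. The acetyl member shows N8 with a charge of -0.27 e at the transition state of the acetyl member, and the trifluoroacetyl member shows N8 with a charge of -0.25 e at the transition state of the trifluoroacetyl member.

What about the forming bonds, N1-C6 and N8-C2, and the other reacting atoms? The two members are about the same in the mean share of their change in bond order that the two forming bonds have made, the charge on N1, the charge on C6, the charge on C2 and the synchronicity, all at the transition state. And where on the path do these structures stand? The transition state is early in both members.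

Where does the step end? The reaction energy in electronic energy between the separate, relaxed molecules of the two sides at ωB97M-V/def2-TZVP//B3LYP-D3(BJ)/def2-SVP in the gas phase for the acetyl member, -67.3 kcal/mol, is lower than that for the trifluoroacetyl member, -63.7 kcal/mol.

Finally, back to the two barriers: the barrier in electronic energy above the separated molecules at B3LYP-D3(BJ)/def2-SVP in the gas phase for the acetyl member, 1.6 kcal/mol, is lower than that for the trifluoroacetyl member, 4.2 kcal/mol.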